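Study note on one step, the substrate plus the furan: `c1c(ccc(Cl)c1)[C@H]1CCN(C)C[C@@H]1/[CH:8]=[CH:4]/C(=O)OC.o1[cH:6][cH:1][cH:5][cH:9]1>>c1cc(ccc1[C@@H]1[C@H](CN(C)CC1)[C@@H:8]1[C@@H:9]2O[C@@H:6]([CH:1]=[CH:5]2)[C@H:4]1C(OC)=O)Cl`.

First thought from the forecaster on these structures: furan should be a poor diene, because the reaction would sacrifice the stabilisation of its ring. The barrier would have to pay for that loss. The forecaster reasoned that the ester group would be the only activating feature. It argued that this group should lower the acceptor orbital of the alkene and make C8 the more electrophilic end. Furan was expected to donate through its alpha carbons, so the forecaster reasoned that C8-C9 should be the shorter forming bond and C4-C6 the longer one. The negative charge building up was expected to spread into the ester group at C4.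

The forecaster then turned to the branched piperidine ring on C8. It judged that this ring would hinder approach at the very carbon that should bond most readily. The forecaster thought the ring should narrow the gap between the two distances. Its weak donation into the alkene should also make the alkene slightly less electrophilic. For the energy, the forecaster reasoned from a simple acrylate with furan and added a penalty for the substituent on C8. In the gas phase, dispersion attraction between furan and the large substrate should offset part of that penalty. The forecaster concluded with one figure for the barrier and one distance for each forming bond.

The drawing shows a Diels-Alder reaction.

Reading the drawn product: C8-C9 and C4-C6 form, C4-C8 turns into a single bond, and C5-C1 becomes double. The ring oxygen now bridges C9 and C6.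

The neural network potential OrbMol v2 provided the structures and energies. The potential imitates ωB97M-V with def2-TZVPD. A small network taught on similar steps at the potential's target DFT level corrected both geometries and energies. Counting starts at the separate molecules, with gas-phase electronic energy.

Height of the step comes first, and the calculation comes out with a barrier of 20.0 kcal/mol. The blind forecast of 20.0 kcal/mol for the barrier turned out right to the printed digit. Comparing the two sides of the step, there is a reaction energy that comes to -14.6 kcal/mol between the separate, relaxed molecules of both sides. The barrier belongs to a single starting conformer.

Now the bonds themselves. Charges and Wiberg bond orders were computed with GFN2-xTB. The saddle point has C8-C9 with a bond order of 0.44 in the transition structure, beside C4-C6 with a bond order of 0.30. In the same picture the old framework shows C4-C8 with a bond order of 1.41, C9-C5 with a bond order of 1.28 and C1-C6 with a bond order of 1.33. The remaining bond of the furan ring appears as C5-C1 with a bond order of 1.55.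

Distances close the note. The optimised product has C8-C9 of length 1.56 Å at the product end of the path, alongside a C4-C6 distance of 1.56 Å at the product end. Back at the saddle point, the structure has C8-C9 measuring 2.02 Å at the transition state. The guess of 2.12 Å for C8-C9 proved 0.10 Å too long. The partner bond on the ester side comes with C4-C6 of length 2.24 Å at the saddle. The guess of 2.35 Å for C4-C6 lay 0.11 Å too long. The carbonyl group on the alkene lies under the diene (endo), and the other approach is not told here.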